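Which groups sit on the reacting atoms? The reaction as drawn is `CN(C)C(=O)[CH2:7][CH2:5][N+:6](C)(C)[O-:3]>>CN(C)C(=O)[CH:7]=[CH2:5].C[N:6](C)[OH:3]`. The left side is a single molecule, `CN(C)C(=O)[CH2:7][CH2:5][N+:6](C)(C)[O-:3]`. At one end stands the dimethylamide group, whose carbonyl carbon is bonded to C7. C7 is a methylene carbon, and one of its two hydrogens is called H7 here. The next carbon along the chain is C5, another methylene carbon, and C5 is bonded to N6. N6 carries two methyl groups and O3. N6 bears the formal positive charge and O3 the formal negative charge, so the molecule is an amine oxide with no net charge.

What does the right side hold? It holds two molecules, neither with a formal charge. One is `[CH2:5]=[CH:7]C(=O)N(C)C`, in which the dimethylamide group is still on C7 and C7 and C5 are joined by a double bond. The other is `C[N:6](C)[OH:3]`, in which N6 keeps both methyl groups and O3, and O3 now carries the former H7.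

Which bonds have to change between the two sides? H7-C7 breaks and H7-O3 forms. C5-N6 breaks as well. C7-C5 rises to a double bond.

Where does the hydrogen come from, and who takes it? It comes from C7, the carbon next to the carbonyl group, and O3 receives it. O3 is bonded to N6, N6 to C5 and C5 to C7, so the hydrogen stays within one molecule and the equation holds no second reagent. All of this belongs to one saddle point, the one between the amine oxide and the pair of products.

Each number in a solvent rests on single points at the gas-phase geometries, in electronic energy at B3LYP-D3(BJ)/def2-SVP, and is set against the gas phase; the barrier is counted from the minimum at the reactant end of the path; up to 0.5 kcal/mol counts as about the same.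

The calculation gives this step a barrier of 11.6 kcal/mol in the gas phase.

In acetonitrile the conductor-like model raises the barrier by 3.8 kcal/mol and SMD raises it by 2.2 kcal/mol.

In toluene the conductor-like model raises the barrier by 2.2 kcal/mol and SMD raises it by 1.1 kcal/mol.

Of the two solvents in the conductor-like model, acetonitrile gives the higher barrier, by 1.6 kcal/mol.

The charges are IAO charges.

The named atoms are H7 on C7, the methylene carbon C5, the nitrogen N6 and the oxygen O3 of the amine oxide as drawn; at them H7-C7 and C5-N6 break, H7-O3 forms and C7-C5 rises to a double bond.

Signs aside, the named atoms bear about as much charge at the transition state as at the reactant end of the path.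

In every 100 steps computed alike whose named atoms bear about as much charge, signs aside, at the transition state, acetonitrile in the conductor-like model lowers the barrier in 51, raises it in 16 and leaves it about the same in 33: this step belongs to the 16 with the higher barrier; in SMD acetonitrile raises this step's barrier.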